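Groups on the reacting atoms in `C[Si](C)(C)CC[CH:6]=[O+:1][BH3-:5]>>C[Si](C)(C)CC[CH2:6][O:1][BH2:5]`, straight from the drawing: C6, the formyl carbon, bears one hydrogen and a methylene group, and is double-bonded to O1. A second methylene group links that first one to silicon, which carries three methyl groups, making a trimethylsilyl group at the end of the chain. O1 is bonded to B5, and B5 bears three hydrogens, H5 among them. The left side is the adduct of an aldehyde and borane, with a formal plus charge on O1 and a formal minus charge on B5. In the reaction H5 moves from boron to carbon: B5-H5 breaks, H5-C6 forms, and C6-O1 drops to a single bond. In the product C6 bears the former H5 beside its other hydrogen, and O1, singly bonded to both C6 and B5, carries no formal charge; B5 carries none either. This reaction's class has a card (the numbers of one class's reactions, counted together), which rests on 44 reactions of our own computing; each is, as drawn, a hydride shift from boron to carbon in the Lewis adduct of a borane and a carbonyl compound; without exception they start from the adduct of an aldehyde whose formyl group stands on a CH2 group, and borane or dimethylborane, and have their barrier counted from that adduct, not from the free reactants. A barrier counts from the minimum at the reactant end of the path; all energies are electronic, at ωB97M-V/def2-TZVP//B3LYP-D3(BJ)/def2-SVP in the gas phase. With 12.6 kcal/mol as their median, eight of ten of the card's barriers fall between 9.7 kcal/mol and 14.0 kcal/mol. For a member left out, the estimate by the others' median lies 1.6 kcal/mol from its calculated barrier on the mean; it comes within two kcal/mol for 73% of the members. The other members' median gives this reaction 12.5 kcal/mol. This reaction's calculated barrier is 14.1 kcal/mol. That lies at the upper edge of the span of the card's middle eight tenths, within 0.1 kcal/mol of that end. At 1.6 kcal/mol too low, the estimate's miss is about as large as the card's mean error of 1.6 kcal/mol. At the saddle point, in eight of ten of the card's reactions H5-C6 measures between 1.92 Å and 2.12 Å; the card's estimate is 2.03 Å, the calculated length 2.09 Å; in eight of ten of the card's reactions B5-H5 measures between 1.24 Å and 1.26 Å; the card's estimate is 1.25 Å, the calculated length 1.24 Å.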